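In `FC(F)(F)[C:7]([CH:1]=[CH2:8])=[CH2:6].COC(=O)C[CH:3]=[O:5]>>COC(=O)C[C@@H:3]1[CH2:6][C:7](C(F)(F)F)=[CH:1][CH2:8][O:5]1` two bonds have to be made, C6-C3 and C8-O5, and none is broken outright. C3-O5 drops to a single bond, as do C6-C7 and C1-C8, and C7-C1 rises to a double bond. The trifluoromethyl group stands on C7, and a chain ending in the ester group stands on C3. The product, as drawn, holds a ring of six atoms: O5, C3, C6, C7, C1 and C8.

The step drawn here, read from left to right, is a hetero-Diels-Alder reaction of a diene with a heterodienophile.

At the saddle point the reacting atoms form a ring of six atoms, and its shape is endo. That saddle point and the minima on both sides were optimised at B3LYP-D3(BJ)/def2-SVP, and every other level in this discussion is a single point on those geometries. Two questions are open. How high is the barrier on these structures, and what is the reaction energy? And how far do those numbers differ from one level to another?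

The setting, unless another is named: electronic energy, B3LYP-D3(BJ)/def2-SVP, the gas phase, with a barrier measured from the separated molecules. The geometry's own level yields a 15.1 kcal/mol barrier at B3LYP-D3(BJ)/def2-SVP in the gas phase, in electronic energy, above the separated molecules. For the step as a whole, the calculation has a -32.5 kcal/mol reaction energy at B3LYP-D3(BJ)/def2-SVP in the gas phase, in electronic energy, between the separate, relaxed molecules of the two sides.

The first single point uses B3LYP/def2-SVP, and it returns a 24.9 kcal/mol barrier at B3LYP/def2-SVP//B3LYP-D3(BJ)/def2-SVP in the gas phase, in electronic energy, above the separated molecules. Its figure for the whole step is a -25.2 kcal/mol reaction energy at B3LYP/def2-SVP//B3LYP-D3(BJ)/def2-SVP in the gas phase, in electronic energy, between the separate, relaxed molecules of the two sides. In electronic energy in the gas phase, the change from B3LYP-D3(BJ)/def2-SVP to B3LYP/def2-SVP//B3LYP-D3(BJ)/def2-SVP raises the barrier, counted from the separated molecules, by 9.8 kcal/mol.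

Another level, PBE0-D3(BJ)/def2-TZVP, returns a 17.7 kcal/mol barrier at PBE0-D3(BJ)/def2-TZVP//B3LYP-D3(BJ)/def2-SVP in the gas phase, in electronic energy, above the separated molecules. Beside it stands a -34.8 kcal/mol reaction energy at PBE0-D3(BJ)/def2-TZVP//B3LYP-D3(BJ)/def2-SVP in the gas phase, in electronic energy, between the separate, relaxed molecules of the two sides. In electronic energy in the gas phase, the change from B3LYP-D3(BJ)/def2-SVP to PBE0-D3(BJ)/def2-TZVP//B3LYP-D3(BJ)/def2-SVP raises the barrier, counted from the separated molecules, by 2.6 kcal/mol.

The three levels that remain share one functional and differ in basis set. The series opens with a 17.2 kcal/mol barrier at M06-2X/6-31G(d)//B3LYP-D3(BJ)/def2-SVP in the gas phase, in electronic energy, above the separated molecules. The step itself comes to a -37.8 kcal/mol reaction energy at M06-2X/6-31G(d)//B3LYP-D3(BJ)/def2-SVP in the gas phase, in electronic energy, between the separate, relaxed molecules of the two sides. In electronic energy in the gas phase, the change from B3LYP-D3(BJ)/def2-SVP to M06-2X/6-31G(d)//B3LYP-D3(BJ)/def2-SVP raises the barrier, counted from the separated molecules, by 2.1 kcal/mol.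

Next in the series stands a 20.6 kcal/mol barrier at M06-2X/6-311+G(d,p)//B3LYP-D3(BJ)/def2-SVP in the gas phase, in electronic energy, above the separated molecules, paired with a -33.1 kcal/mol reaction energy at M06-2X/6-311+G(d,p)//B3LYP-D3(BJ)/def2-SVP in the gas phase, in electronic energy, between the separate, relaxed molecules of the two sides. In electronic energy in the gas phase, the change from B3LYP-D3(BJ)/def2-SVP to M06-2X/6-311+G(d,p)//B3LYP-D3(BJ)/def2-SVP raises the barrier, counted from the separated molecules, by 5.5 kcal/mol.

The series closes with a 22.0 kcal/mol barrier at M06-2X/def2-TZVP//B3LYP-D3(BJ)/def2-SVP in the gas phase, in electronic energy, above the separated molecules, paired with a -32.1 kcal/mol reaction energy at M06-2X/def2-TZVP//B3LYP-D3(BJ)/def2-SVP in the gas phase, in electronic energy, between the separate, relaxed molecules of the two sides. In electronic energy in the gas phase, the change from B3LYP-D3(BJ)/def2-SVP to M06-2X/def2-TZVP//B3LYP-D3(BJ)/def2-SVP raises the barrier, counted from the separated molecules, by 6.9 kcal/mol.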